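In `[CH3:6][OH:7].COC[C:1](c1cccc(Cl)c1)=[O:9]>>[CH2:6]=[O:7].COC[C@H:1](c1cccc(Cl)c1)[OH:9]` the bonds to make are H6-C1 and H7-O9, and the bonds to break are H6-C6 and O7-H7. The step drawn here, read from left to right, is an uncatalysed transfer of two hydrogens from an alcohol to a carbonyl group. The alcohol is methanol, `[CH3:6][OH:7]`. Its carbon, C6, carries three hydrogens, H6 among them, and is bonded to O7, which carries H7. The other two hydrogens on C6 take no part and are still on C6 in the product. The carbonyl partner is the ketone `COC[C:1](=[O:9])c1cccc(Cl)c1`. Its carbonyl carbon, C1, is double-bonded to O9 and has two carbon substituents. One is a methoxymethyl group: a methylene carbon bonded to C1, then an ether oxygen, then a methyl group. The other is a phenyl ring, bonded to C1 through one ring carbon, with a chlorine atom at the meta position. As drawn, neither C1 nor O9 bears a hydrogen in this ketone. Both hydrogens that arrive there come from the methanol: H6 passes from carbon to carbon, from C6 to C1, and H7 passes from oxygen to oxygen, from O7 to O9. Two further bonds change order: C6-O7 rises to a double bond, and C1-O9 drops to a single bond. The products are formaldehyde, `[CH2:6]=[O:7]`, and the secondary alcohol `COC[C@@H:1]([OH:9])c1cccc(Cl)c1`. In that alcohol C1 now bears the former H6, O9 bears the former H7, and C1 is a stereocentre, drawn as one enantiomer. Counted from the separated molecules: electronic energies, gas phase, geometries from B3LYP-D3(BJ)/def2-SVP throughout. This step's barrier is 22.1 kcal/mol at B3LYP-D3(BJ)/def2-SVP and 27.4 kcal/mol at B3LYP-D3(BJ)/def2-TZVP: it moves by +5.3 kcal/mol. In its class, 38 steps computed alike, the same change comes to +5.4 kcal/mol in the median and to between +4.4 kcal/mol and +6.1 kcal/mol in eight of ten: this step lies inside that span. A next step of this class computed alike: its barrier at B3LYP-D3(BJ)/def2-SVP plus the class's median, give or take 1.0 kcal/mol, is what to expect at B3LYP-D3(BJ)/def2-TZVP: it held in eight of ten or more of these steps. Held against this step: the sum, 27.5 kcal/mol, lies 0.1 kcal/mol from the barrier at B3LYP-D3(BJ)/def2-TZVP, 27.4 kcal/mol: inside the allowance.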